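The forecaster could see the structures, the two bonds that change and what was asked; it could see no number of the calculation. The step is drawn as `[C@H](C(Nc1scc(n1)-c1cc(C)n(c1C)C)=O)(N)[N:7](CCC[CH2:6][Br:4])[C@@H](CC(C)C)C(O)=O>>Cc1n(c(cc1-c1csc(n1)NC(=O)[C@H]([N+:7]1([C@@H](CC(C)C)C(O)=O)[CH2:6]CCC1)N)C)C.[Br-:4]`. As drawn, the step is a displacement of bromide by an amine of the same chain, which closes a ring.

In the reactant, N7 bears a four-carbon chain whose terminal carbon C6 carries Br4. N7-C6 forms and C6-Br4 breaks. The product holds a five-membered ring with a positively charged nitrogen, beside a bromide anion.

What should this step cost? The forecaster reasoned that a neutral molecule would become a separated cation and anion. It expected this to be costly in the gas phase, with nothing to offset the developing charges. The forecaster thought the five-membered ring closure favourable. It judged N7 a poor nucleophile, since its electron-withdrawing neighbours would reduce its donor strength. The forecaster expected the strongest help from the acid hydroxyl, the amide hydrogen and the amino hydrogens around the departing bromide. The forecaster concluded that the barrier would lie below that of an unassisted gas-phase case.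

What would the two changing bonds measure at the saddle point? The forecaster expected C6-Br4 to be stretched beyond its normal length. It expected N7-C6 to be fairly advanced but clearly longer than a finished ammonium bond.

What is the barrier, then? OrbMol v2 (a neural network potential) supplied both energies and geometries. Numbers mean gas-phase free energy (Grimme's treatment of low modes, 1 atm and 298 K), counted from the starting minimum. The step comes with a 3.7 kcal/mol reaction energy from the first minimum to the last, where the products remain together as an ion pair. Over it stands a barrier that comes to 35.9 kcal/mol. The blind guess of 25.0 kcal/mol for the barrier came out 10.9 kcal/mol too low. The barrier comes from one starting conformer.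

Next come the two changing bonds. The bond orders are of Wiberg's kind, by GFN2-xTB.

What of the new bond? The product has an N7-C6 separation of 1.53 Å at the path's product end. The saddle point shows N7-C6 with a bond order of 0.36 in the transition state, and beside that N7-C6 at 1.99 Å in the transition structure. The guess of 2.08 Å for N7-C6 turned out 0.09 Å too long.

And the bond to bromine? The reactant has C6-Br4 measuring 1.95 Å at the reactant end of the path. The optimised saddle point carries C6-Br4 with a bond order of 0.52 in the transition state, together with C6-Br4 measuring 2.53 Å at the saddle. The forecast of 2.60 Å for C6-Br4 lay 0.07 Å too long. The potential imitates ωB97M-V/def2-TZVPD. The reaction energy is uphill only because nothing solvates the ions in the gas phase: in a polar solvent such a ring closure runs downhill, to the ammonium salt.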